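Here is the step on the board: `CCC[C:3]#[N+:5][S-:6].C[C:1](c1ncco1)=[O:2]>>CCC[C:3]1=[N:5][S:6][O:2][C@@:1]1(C)c1ncco1`. Let us read the atoms that are about to meet. C3 is the nitrile carbon and carries a propyl chain. N5 is bonded to it and bears the formal plus charge, and S6, bonded to N5, bears the formal minus charge. In the partner, C1 is the carbonyl carbon, with a methyl group and an oxazole ring on it, and O2 is its oxygen. Two bonds form, C3-C1 and S6-O2, and C1-O2 drops to a single bond. A five-membered ring closes, with a carbon-nitrogen double bond in it.

The step drawn here, read from left to right, is a 1,3-dipolar cycloaddition of a nitrile sulfide to a carbonyl group. This way round is one of two ways in which these two partners could add; calculation alone does not settle which way such partners take in an experiment.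

Two questions go on the board. How high is the saddle point between these two molecules and the ring? And how far does that one number travel as we change the kind of energy we quote?

We fix our terms before any value: the setting, unless another is named: electronic energy, ωB97M-V/def2-TZVP//B3LYP-D3(BJ)/def2-SVP, the gas phase, with a barrier measured from the separated molecules. Here the climb comes out as a 16.6 kcal/mol barrier above the separated molecules, in electronic energy at ωB97M-V/def2-TZVP//B3LYP-D3(BJ)/def2-SVP in the gas phase.

Now we go through the kinds of energy, one at a time, and zero-point energy is our first stop. Going from electronic energy to electronic energy with zero-point energy at B3LYP-D3(BJ)/def2-SVP in the gas phase raises the barrier, counted from the separated molecules, by 1.1 kcal/mol.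

The enthalpy of activation is the enthalpy of the saddle point minus that of the separated molecules, which brings thermal and pressure-volume terms onto the electronic energy and the zero-point energy. For our step we write down a 16.9 kcal/mol barrier above the separated molecules, in enthalpy at ωB97M-V/def2-TZVP//B3LYP-D3(BJ)/def2-SVP in the gas phase.

Free energy is the next entry, and the climb there is a 32.0 kcal/mol barrier above the separated molecules, in free energy (harmonic, 1 atm) at ωB97M-V/def2-TZVP//B3LYP-D3(BJ)/def2-SVP in the gas phase. Then we change the treatment of the low modes. Going from electronic energy to free energy (low modes after Grimme, 1 atm) at B3LYP-D3(BJ)/def2-SVP in the gas phase raises the barrier, counted from the separated molecules, by 15.7 kcal/mol.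

That leaves the standard state. With harmonic modes, the board now shows a 30.1 kcal/mol barrier above the separated molecules, in free energy (harmonic, 1 M) at ωB97M-V/def2-TZVP//B3LYP-D3(BJ)/def2-SVP in the gas phase. With low modes after Grimme, the entry is a 30.4 kcal/mol barrier above the separated molecules, in free energy (low modes after Grimme, 1 M) at ωB97M-V/def2-TZVP//B3LYP-D3(BJ)/def2-SVP in the gas phase.

Where does the step lead? The calculation finds a reaction energy that comes to -16.7 kcal/mol between the minima at the two ends of the path, in electronic energy at ωB97M-V/def2-TZVP//B3LYP-D3(BJ)/def2-SVP in the gas phase. The step also shows a reaction energy that comes to -3.5 kcal/mol between the minima at the two ends of the path, in electronic energy at B3LYP-D3(BJ)/def2-SVP in the gas phase.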